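A: Here is the step: `[nH]1cc([C:3](=[CH2:5])c2c3ccccc3[nH]c2)c2ccccc21.C[C:6](C)C>>c1ccc2c([C:3](c3c[nH]c4c3cccc4)[CH2:5][C:6](C)(C)C)c[nH]c2c1`. In the substrate, C3 carries two indole rings, each joined through a ring carbon, and a double bond to C5. C5 is a methylene carbon with two hydrogens. In the tert-butyl radical, C6 is the radical centre and carries three methyl groups.

B: Which bonds have to change?

A: C5-C6 forms. C5-C3 turns into a single bond. In the product, C3 is the radical centre, bonded to C5 and both indole rings, and C6 has four carbon neighbours. The indole rings are drawn alike on both sides.

B: The step is an addition of a carbon radical at the methylene end of a vinyl arene. The new bond joins the carbon with two hydrogens to the carbon with three methyl groups, and the neighbouring C3 bears the two rings. How long is C5-C6 at the transition state, and how far has C5-C3 stretched there?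

A: In the reactant the double bond shows C5-C3 measuring 1.34 Å in the path's first minimum. The transition state has C5-C3 measuring 1.36 Å in the transition structure beside a C5-C6 separation of 2.34 Å at the saddle point.

B: And the product?

A: The product has C5-C3 of length 1.50 Å at the product end and a C5-C6 distance of 1.56 Å at the product end of the path.

B: What is the barrier, and where does the step finish in energy?

A: For these energies, the scale is gas-phase electronic energy, from the complex of both partners. A neural network potential named OrbMol v2 gave the structures and energies. The climb comes out as a barrier of 4.4 kcal/mol. For the step as a whole the computation yields a reaction energy of -29.7 kcal/mol from one end of the path to the other. Just one starting conformer and arrangement of the partners was followed. The potential stands in for ωB97M-V with def2-TZVPD.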